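The reaction as drawn is `CC(=O)[N-:8]/[N+:6](C)=[N:3]/C.C/[CH:9]=[CH:2]/CC#N>>CC(=O)[N:8]1[N:6](C)[N:3](C)[C@H:2](CC#N)[C@H:9]1C`. What stands on the atoms that react? In the chain of three nitrogens, N8 carries an acetyl group and the formal negative charge, the central N6 carries a methyl group and the formal positive charge, and N3, double-bonded to N6, carries a methyl group of its own. In the alkene, C9 bears a methyl group, and C2 bears a methylene group that ends in the cyano group. As drawn, from left to right, this step is a 1,3-dipolar cycloaddition of an azimine to an alkene.

Which bonds have to change on the way to the product? N3-C2 forms and N8-C9 forms. N3-N6 drops to a single bond, and C2-C9 drops to a single bond. The product holds a five-membered ring in which the three nitrogens stand in a row, with C2 joined to N3 and C9 joined to N8.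

Where do the structures behind the energies come from? The transition state, of endo shape, and the minima on both sides were optimised at B3LYP-D3(BJ)/def2-SVP in the gas phase. Every further level named here is a single point on those structures. That leaves two open questions: what barrier does each level give for this saddle point, and how far does each stand from the barrier at the level of the geometry?

Unless something else is named, an energy here is an electronic energy at B3LYP-D3(BJ)/def2-SVP in the gas phase, and a barrier is counted from the separated molecules. How high is the saddle point at the level where it was found? The calculation has a 4.8 kcal/mol barrier in electronic energy above the separated molecules at B3LYP-D3(BJ)/def2-SVP in the gas phase.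

What do the single points give? The first of them comes to a 16.6 kcal/mol barrier in electronic energy above the separated molecules at B3LYP/6-31G(d)//B3LYP-D3(BJ)/def2-SVP in the gas phase. The basis set stays in the next one, with the D3(BJ) term in the name of the level, and the saddle point now carries a 5.3 kcal/mol barrier in electronic energy above the separated molecules at B3LYP-D3(BJ)/6-31G(d)//B3LYP-D3(BJ)/def2-SVP in the gas phase. The remaining single point changes the basis set and yields an 11.4 kcal/mol barrier in electronic energy above the separated molecules at B3LYP-D3(BJ)/def2-TZVP//B3LYP-D3(BJ)/def2-SVP in the gas phase.

How does the whole step come out, left side against right side? The level of the geometry has a reaction energy in electronic energy between the separate, relaxed molecules of the two sides at B3LYP-D3(BJ)/def2-SVP in the gas phase that comes to -48.0 kcal/mol. The first single point yields a reaction energy in electronic energy between the separate, relaxed molecules of the two sides at B3LYP/6-31G(d)//B3LYP-D3(BJ)/def2-SVP in the gas phase that comes to -35.1 kcal/mol. The next one yields a reaction energy in electronic energy between the separate, relaxed molecules of the two sides at B3LYP-D3(BJ)/6-31G(d)//B3LYP-D3(BJ)/def2-SVP in the gas phase that comes to -46.7 kcal/mol. The remaining one yields a reaction energy in electronic energy between the separate, relaxed molecules of the two sides at B3LYP-D3(BJ)/def2-TZVP//B3LYP-D3(BJ)/def2-SVP in the gas phase that comes to -37.8 kcal/mol.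

How far, then, does each barrier stand from the barrier at the level of the geometry? Taking the levels in the same order, set against B3LYP-D3(BJ)/def2-SVP, B3LYP/6-31G(d)//B3LYP-D3(BJ)/def2-SVP raises the barrier, counted from the separated molecules, by 11.8 kcal/mol, both in electronic energy in the gas phase. For the next level, set against B3LYP-D3(BJ)/def2-SVP, B3LYP-D3(BJ)/6-31G(d)//B3LYP-D3(BJ)/def2-SVP moves the barrier, counted from the separated molecules, by 0.5 kcal/mol, which counts as about the same, both in electronic energy in the gas phase. And for the remaining level, set against B3LYP-D3(BJ)/def2-SVP, B3LYP-D3(BJ)/def2-TZVP//B3LYP-D3(BJ)/def2-SVP raises the barrier, counted from the separated molecules, by 6.6 kcal/mol, both in electronic energy in the gas phase. Outside that comparison, ωB97M-V/def2-TZVP, which benchmarks usually find more accurate, gives this step a barrier of 12.4 kcal/mol and a reaction energy of -49.7 kcal/mol on the same geometries.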